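Which bonds have to be broken and made in `O=[c:5]1[o:1][c:3](-c2ccccc2)[n:6][n:4]1-c1ccc(Br)cc1>>O=[C:5]=[O:1].Brc1ccc([N-:4][N+:6]#[C:3]c2ccccc2)cc1`, and what barrier does this step have?

As drawn, from left to right, this step is a loss of carbon dioxide from a 1,3,4-oxadiazol-2(3H)-one to a nitrile imine.

C3-O1 and N4-C5 have to break, and both lie in the same ring. C5-O1 rises to a double bond, and C3-N6 becomes a triple bond.

The reactant is a five-membered ring of O1, C3, N6, N4 and C5, read round in that order, with C5 closing back onto O1. It holds one oxygen, two nitrogens bonded to each other, and two carbons that are both bonded to O1. C5 is the carbonyl carbon: it carries an oxygen outside the ring, and its ring neighbours are O1 and N4. C3 carries an unsubstituted phenyl group, and its ring neighbours are O1 and N6. N4 carries a phenyl ring with a bromine atom opposite the point of attachment. N6 carries no substituent and has only its two ring neighbours, C3 and N4.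

The two breaking bonds divide the ring into two pieces. One holds O1, C5 and the carbonyl oxygen; the other holds C3, N6 and N4 with an aryl group at each end. The piece with C5 leaves as carbon dioxide, C5 now doubly bonded to both oxygens. The other piece is an open chain with the new C3-N6 triple bond, a formal positive charge on N6 and a formal negative charge on N4.

Both barriers are electronic energies in the gas phase, counted from the reactant at its lowest located minimum, on geometries from B3LYP-D3(BJ)/def2-SVP.

The barrier of this step: 53.3 kcal/mol at B3LYP-D3(BJ)/def2-SVP; 50.4 kcal/mol at B3LYP-D3(BJ)/def2-TZVP; the move, -2.9 kcal/mol.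

The class's own record, 54 steps computed alike: a median move of -2.6 kcal/mol, eight of ten from -3.3 kcal/mol to -2.5 kcal/mol: this step lies inside that span.

Add the class's median to a barrier at B3LYP-D3(BJ)/def2-SVP: in eight of ten or more of these steps the sum lay within 0.7 kcal/mol of the barrier at B3LYP-D3(BJ)/def2-TZVP; on a next step of the class allow for as much.

On this step itself 53.3 kcal/mol with the median added gives 50.7 kcal/mol, 0.3 kcal/mol from the 50.4 kcal/mol at B3LYP-D3(BJ)/def2-TZVP: within that allowance; without the median added the miss is 2.9 kcal/mol; this step is one of the 54 steps counted. On the same geometries the more reliable ωB97M-V/def2-TZVP gives this step a barrier of 60.0 kcal/mol.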